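The forecaster saw two drawn structures, the list of bonds that change, the level and the medium; it saw no energy, no optimised geometry and no bond order. The reaction is `C=C[C:9]#[N+:8][O-:2].COC(=O)[C:4](Cl)=[CH2:5]>>C=C[C:9]1=[N:8][O:2][CH2:5][C@:4]1(Cl)C(=O)OC`. Partner A is `C=C[C:9]#[N+:8][O-:2]`, which bears O2, N8 and C9, and partner B is `[CH2:5]=[C:4](Cl)C(=O)OC`, which bears C4 and C5. In partner A the three labelled atoms stand in a row, with a formal negative charge on O2 and a formal positive charge on N8, and a vinyl group hangs on C9. In partner B the carbon C4 bears a chlorine atom and a methyl ester group, while C5 is a plain methylene end. Two new bonds are drawn in the product: C9-C4 forms, and O2-C5 forms. They tie the two molecules into a ring of five atoms that holds C9, N8, O2, C5 and C4. The triple bond drawn for C9-N8 drops to a double bond, and the double bond drawn for C4-C5 drops to a single bond.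

From these structures alone the forecaster reasoned toward a barrier. It reasoned that the ester group and the chlorine atom on C4 would pull down the empty orbital of the alkene. The leading interaction was expected to run from the filled orbital of the three-atom partner into that empty orbital, which should keep the barrier from becoming high. The forecaster thought that the vinyl group on C9 would stabilise its molecule somewhat through conjugation, and that this would add something to the barrier. On the lengths, the forecaster argued that the same orbital interaction would make C9-C4 the more advanced of the two new bonds. It expected the chlorine atom on C4 to stretch that contact somewhat. The forecaster assumed that the bond from oxygen to carbon would trail, so O2-C5 was expected to be the longer contact at the saddle point. The ring closure was expected to release much energy, and the forecaster inferred that the transition state would be early.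

The geometry comes before any energy. At the saddle point the reacting atoms form a ring of five atoms in the s-cis arrangement, with a single imaginary frequency of 455i cm-1. The optimised structure has C9-C4 measuring 2.23 Å at the transition state, and the forecast of 2.25 Å for C9-C4 came out 0.02 Å too long, which counts as a hit. The other new contact appears as O2-C5 measuring 2.13 Å; here the forecast of 2.45 Å for O2-C5 came out 0.32 Å too long. For scale, the finished ring shows C9-C4 measuring 1.52 Å at the product end of the path and O2-C5 measuring 1.44 Å.

How far have the bonds come at that geometry? A convention is needed for this question: bond orders are Wiberg bond orders in the IAO basis and charges are IAO charges, at B3LYP-D3(BJ)/def2-SVP. By this count C9-C4 has covered 29% of the way to its product bond order at the transition state, and O2-C5 has covered 33% of the way to its product bond order. At the transition state, O2-C5 and C9-C4 are about equally far along. Within the older framework the calculation finds C9-N8 with a bond order of 2.07 at the transition state and C4-C5 with a bond order of 1.53. On average the two forming bonds stand at 31% of their change in bond order. On the position of the saddle point along the path, the blind forecast that the transition state would be early holds: the transition state is early.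

The orbitals of the separate molecules come next: the gap from the HOMO of partner B to the LUMO of partner A at B3LYP-D3(BJ)/def2-SVP, 5.8 eV, is larger than the gap from the HOMO of partner A to the LUMO of partner B at B3LYP-D3(BJ)/def2-SVP, 5.1 eV. The flow of charge between the two goes with this, for partner A has given up 0.04 e of charge at the transition state.

Now the energies, for which barriers are counted from the separated molecules; unless something else is named they are given in electronic energy, in the gas phase, at ωB97M-V/def2-TZVP//B3LYP-D3(BJ)/def2-SVP. Bending the two molecules into their shapes at the saddle point has its price, and the electronic distortion energy of partner A at B3LYP-D3(BJ)/def2-SVP in the gas phase, 21.1 kcal/mol, is larger than that of partner B, 6.2 kcal/mol. Against this cost stands an electronic interaction energy of -18.9 kcal/mol between the two distorted partners at the transition state at B3LYP-D3(BJ)/def2-SVP in the gas phase. The ring closure as a whole comes with a reaction energy of -46.1 kcal/mol in electronic energy between the separate, relaxed molecules of the two sides at ωB97M-V/def2-TZVP//B3LYP-D3(BJ)/def2-SVP in the gas phase. The height of the saddle point depends on the functional and the basis set. One of the other levels yields a barrier of 12.1 kcal/mol in electronic energy above the separated molecules at B3LYP-D3(BJ)/def2-TZVP//B3LYP-D3(BJ)/def2-SVP in the gas phase. The reference level gives a barrier of 12.9 kcal/mol in electronic energy above the separated molecules at ωB97M-V/def2-TZVP//B3LYP-D3(BJ)/def2-SVP in the gas phase. The blind forecast of 13.5 kcal/mol for the barrier in electronic energy above the separated molecules at ωB97M-V/def2-TZVP//B3LYP-D3(BJ)/def2-SVP in the gas phase came out 0.6 kcal/mol too high, which counts as a hit.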